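`Cc1cccc([C:8]#[N+:5][S-:9])c1.CS[C:2]#[CH:4]>>CS[c:2]1[s:9][n:5][c:8](-c2cccc(C)c2)[cH:4]1`

`Cc1cccc([C:8]#[N+:5][S-:9])c1.C[C:2]#[CH:4]>>Cc1cccc(-[c:8]2[n:5][s:9][c:2](C)[cH:4]2)c1`

As drawn, from left to right, either reaction is a 1,3-dipolar cycloaddition of a nitrile sulfide to an alkyne.

Same in both: the nitrile sulfide, a C8-N5-S9 chain with a formal positive charge on N5 and a formal negative charge on S9. C8 carries a phenyl ring with a ring methyl in the meta position. Its partner in each case is a terminal alkyne, with C2 triple-bonded to C4 and a hydrogen on C4. Two bonds form, in both reactions: C8-C4 and S9-C2. No bond is drawn as breaking. C8-N5 and C4-C2, drawn as triple bonds in the reactants, are ring bonds in the product. The product ring has five atoms and is an isothiazole. Going round it: S9, N5, C8, C4, C2, and back to S9.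

One thing differs, the group on C2. In the methylthio member it is a methylthio group, attached through an unlabelled sulfur that is a separate atom from S9; in the methyl member it is a methyl group. C2 is itself a reacting atom, the alkyne end of the new S9-C2 bond. Each product keeps its group on C2, with the aryl ring on C8 and the hydrogen on C4.

Gaps of 1.0 kcal/mol or less are left uncalled; all barriers here are electronic energies in the gas phase; one set of geometries, from B3LYP-D3(BJ)/def2-SVP, serves both levels; for either member a barrier is the height above the separated molecules.

The methylthio member comes to a barrier of 12.9 kcal/mol at B3LYP/def2-SVP, the methyl member to one of 14.8 kcal/mol; between the two lies a gap of 1.9 kcal/mol, the methylthio member being the lower.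

At B3LYP-D3(BJ)/def2-SVP, the methylthio member has a barrier of 5.5 kcal/mol and the methyl member one of 8.1 kcal/mol; between the two lies a gap of 2.6 kcal/mol, the methylthio member being the lower.

Set against B3LYP/def2-SVP, B3LYP-D3(BJ)/def2-SVP moves the methylthio member's barrier by -7.4 kcal/mol and the methyl member's by -6.7 kcal/mol; taken as the methyl member's barrier less the methylthio member's, the gap is +1.9 kcal/mol at B3LYP/def2-SVP and +2.6 kcal/mol at B3LYP-D3(BJ)/def2-SVP, a move of 0.7 kcal/mol.

Among 312 counted pairs that 247 reactions of the class form, the sizes of the moves have these medians: 7.7 kcal/mol for a barrier, 0.3 kcal/mol for a gap; for eight of ten gaps the move is 0.8 kcal/mol or less; where the gap is called at B3LYP/def2-SVP, in 111 pairs, the order holds at B3LYP-D3(BJ)/def2-SVP in 79, turns in 5 and is too close to call in 27; this pair is among those counted.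

As for a further pair of this class, the gap at B3LYP-D3(BJ)/def2-SVP is usually found within 0.8 kcal/mol of the gap at B3LYP/def2-SVP; a barrier by itself moves by 7.7 kcal/mol in the median, at least twice as far as a gap (0.3 kcal/mol); these numbers leave aside how near either level comes to the truth.

This pair's own move of the gap, 0.7 kcal/mol, lies within the 0.8 kcal/mol of eight in ten; the order of the two holds, with the methylthio member the lower at B3LYP/def2-SVP as at B3LYP-D3(BJ)/def2-SVP.

How often such an estimate holds was counted on some computed cases of the class; for further cases it may hold less often.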